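`c1ccc([C:8]([CH:7]=[C:9]=[O:6])=[O:5])cc1.C=C[CH:10]=[O:3]>>C=C[C@@H:10]1[O:5][C:8](c2ccccc2)=[CH:7][C:9](=[O:6])[O:3]1`

`c1ccc(O[C:8]([CH:7]=[C:9]=[O:6])=[O:5])cc1.C=C[CH:10]=[O:3]>>C=C[C@@H:10]1[O:5][C:8](Oc2ccccc2)=[CH:7][C:9](=[O:6])[O:3]1`

Taken from left to right as drawn, the one reaction is a [4+2] cycloaddition of an alpha-oxoketene with a carbonyl compound to a 1,3-dioxin-4-one and so is the other.

The phenyl member and the phenoxy member start from the same aldehyde: a vinyl group on the carbonyl carbon C10, whose oxygen is O3. Its partner on the left-hand side is the ketene, a chain in which O6 is double-bonded to C9, C9 is double-bonded to C7, and C7 is joined by a single bond to C8, the carbonyl carbon that carries O5. The right-hand side of each reaction is one molecule built on a six-membered ring. That ring runs C10, O5, C8, C7, C9, O3 and back to C10, with the vinyl group on C10 and O6 outside the ring on C9.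

The right-hand side has two bonds that the left-hand side lacks: O5-C10 forms, and C9-O3 forms. C8-C7 rises to a double bond. O5-C8 drops to a single bond, C7-C9 drops to a single bond, and C10-O3 drops to a single bond. No pair of bonded atoms comes apart.

The one group that is changed sits on C8. The phenyl member has a benzene ring bonded straight to C8 through a ring carbon. The phenoxy member has that ring bonded through an oxygen, and this oxygen is the atom on C8. The group stands on C8 on both sides: on a carbonyl carbon on the left-hand side, on a ring carbon on the right-hand side. C8 is itself an atom whose bonds change, and it is next to O5 and C7.

Both reaction energies are defined alike: the difference between the separate, relaxed molecules of the two sides, with the left-hand side subtracted; which member has the lower, that is the more negative, reaction energy is said only for differences above 1.0 kcal/mol; structures are not part of the comparison: reactants and products are those optimised at B3LYP-D3(BJ)/def2-SVP for both levels; the four reaction energies are electronic energies, computed for the gas phase.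

Taken at B3LYP/def2-SVP, the reaction energy is -22.1 kcal/mol in the phenyl member's case and -9.6 kcal/mol in the phenoxy member's, so that the phenyl member lies 12.5 kcal/mol lower.

For the reaction energy at B3LYP-D3(BJ)/def2-SVP the calculation returns -28.7 kcal/mol for the phenyl member and -16.8 kcal/mol for the phenoxy member: a difference of 11.9 kcal/mol, and the phenyl member lies lower.

The difference, the phenoxy member's reaction energy less the phenyl member's, is what a formal exchange would cost or give: the phenoxy member's reaction forwards together with the phenyl member's backwards.

The shifts from B3LYP/def2-SVP to B3LYP-D3(BJ)/def2-SVP are -6.6 kcal/mol (the phenyl member) and -7.2 kcal/mol (the phenoxy member); the difference reads +12.5 kcal/mol at B3LYP/def2-SVP and +11.9 kcal/mol at B3LYP-D3(BJ)/def2-SVP and so changes by 0.6 kcal/mol.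

In this class, where 824 pairs of 468 reactions are counted, the median shift of a reaction energy is 5.6 kcal/mol in size, the median change of a difference 0.5 kcal/mol; eight in ten differences change by 1.1 kcal/mol or less; for the 568 pairs that can be ranked at B3LYP/def2-SVP, the ranking at B3LYP-D3(BJ)/def2-SVP is the same in 499, reversed in 1 and too close to call in 68; this pair is part of that count.

Given a further pair from this class, the difference at B3LYP/def2-SVP is kept as the estimate at B3LYP-D3(BJ)/def2-SVP, with 1.1 kcal/mol either way covering eight cases out of ten; of the 568 ranked pairs the ranking survives in 499; one reaction energy alone shifts by 5.6 kcal/mol in the median, at least double the 0.5 kcal/mol of a difference; what is measured is the change of level, not the error of either level.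

In this pair the difference changes by 0.6 kcal/mol, within the rule's 1.1 kcal/mol; at B3LYP/def2-SVP as at B3LYP-D3(BJ)/def2-SVP, the lower reaction energy belongs to the phenyl member.

How often such an estimate holds was counted on some computed cases of the class; for further cases it may hold less often.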